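How high is the barrier we must climb to fold the ring at the end of this molecule? Here is the drawing: `N1(c2ncc(OCc3c(cncc3)C#N)cn2)[C@@H](CN(c2n[c:6](on2)[C@@H:3]2[O:7][CH2:4][CH2:2][O:1][CH2:5]2)CC1)C`. A neural network potential named OrbMol v2 yielded both energies and geometries. We start at the saturated ring, which runs C3-C5-O1-C2-C4-O7 and closes through the bond from O7 back to C3. What happens here is a 1,4-dioxane ring moving out of its chair. C3 is the only ring atom with a substituent: it holds C6, a carbon of an oxadiazole ring. Beyond that ring trail a methylpiperazine, a pyrimidine and a pyridine carrying a nitrile, all far from the folding atoms. C5, C2 and C4 bear hydrogens alone. Which way does C6 point at the start? What form does the ring reach at the end of the step? How strongly is the ring puckered along the way? The chair is the one in which C6 on C3 is equatorial. From the chair the ring passes to a boat-like form. The ring's puckering amplitude is 0.57 Å in the chair, 0.55 Å at the top and 0.69 Å in the boat-like form. Now we write the energies on the board. Numbers mean gas-phase electronic energy, measured from the first minimum. From the chair we face a climb of 8.7 kcal/mol to the saddle point. The path started from a single initial conformer. The second minimum sits 2.2 kcal/mol above the first, and from there we pay 6.5 kcal/mol for the reverse step. The potential was trained to match ωB97M-V/def2-TZVPD. Our board now holds the chair, the top and the boat-like form. This is the first leg of a ring inversion; the way on to the other chair was not computed.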